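The forecaster's first thought on seeing `NC(=O)[CH2:5][C@H:9]1[CH2:7]O1` beside `[CH3:7]O/[CH:9]=[CH:5]/C(N)=O` concerned the shape of the event. The reactant carries an amide group on a methylene carbon, C5, which is joined to C9 of a three-membered ring made of C9, C7 and an oxygen atom. In the product that ring is gone. C9-C7 breaks, C5-H5 breaks, and C7-H5 forms, so that C7 ends as the methyl carbon of a methoxy group. C5-C9 rises to a double bond. With labels the change is `NC(=O)[CH2:5][C@@H:9]1O[CH2:7]1>>NC(=O)/[CH:5]=[CH:9]/O[CH3:7]`.

How hard should such a step be? The forecaster reasoned that H5, C5, C9 and C7 would make up a four-membered array. It thought that a hydrogen shift through so small an array should suffer from poor orbital overlap and should demand much energy. The forecaster argued that the amide group might help by spreading negative character on C5 onto the carbonyl oxygen. It reasoned likewise that the ring oxygen could support positive character on C9 as the ring bond stretches. Even with both aids, the forecaster expected the tight angle at the migrating hydrogen to keep the climb costly.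

What should the saddle point look like? The forecaster pictured C5-H5 as stretched yet still intact, with the hydrogen expected to sit roughly midway on its way to C7. It expected C9-C7 to be stretched beyond an ordinary single bond, while it thought the two carbons would still be close to each other. The forecaster judged that both changes would be about midway, and it concluded that the transition state should be central.

Now the geometry from the calculation. At the saddle point the reacting atoms form a ring of four atoms, and the path has a single stage.

The bond from C5 to the hydrogen comes next. The optimised structures show C5-H5 measuring 1.10 Å at the reactant end of the path and C5-H5 measuring 1.55 Å at the transition state. The forecast of 1.40 Å for C5-H5 is 0.15 Å shorter than the calculated value and counts as a hit.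

On the other side of the hydrogen, the saddle point has C7-H5 measuring 1.64 Å, and the finished methyl group has C7-H5 measuring 1.10 Å at the product end of the path.

Then the ring bond. The computed path starts with C9-C7 measuring 1.47 Å at the reactant end of the path and reaches C9-C7 measuring 1.75 Å at the transition state. As to that distance, the forecast of 2.15 Å for C9-C7 is 0.40 Å longer than the calculated value.

How far has each bond come? A convention is needed for this: the charges are IAO charges and the bond orders are of Wiberg's kind, in the IAO basis, at B3LYP-D3(BJ)/def2-SVP. By that count, C5-H5 stands at 78% of its change in bond order at the transition state, and C9-C7 stands at 57% of its change in bond order. For the new bond to C7, C7-H5 stands at 18% of its change in bond order. The carbon pair C5-C9 shows a bond order of 1.06 for C5-C9. Over the set, on average the three forming and breaking bonds stand at 51% of their change in bond order. On the place of the saddle point along the path, the blind forecast that the transition state would be central holds: the transition state is central.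

Where does the charge go? The migrating hydrogen carries 0.14 e on H5 at the reactant end of the path and 0.32 e on H5 at the transition state. The carbon it leaves has -0.30 e on C5 at the reactant end of the path and -0.41 e on C5 at the transition state. The carbon that receives it has -0.07 e on C7 at the reactant end of the path and -0.18 e on C7 at the transition state.

How high is the climb? One convention precedes the energies: energies are given in electronic energy at ωB97M-V/def2-TZVP//B3LYP-D3(BJ)/def2-SVP in the gas phase, unless something else is named, and a barrier is counted from the minimum at the reactant end of the path. Between the two ends the calculation finds a reaction energy of -5.8 kcal/mol in electronic energy between the minima at the two ends of the path at ωB97M-V/def2-TZVP//B3LYP-D3(BJ)/def2-SVP in the gas phase. The saddle point stands for a barrier in electronic energy above the minimum at the reactant end of the path at ωB97M-V/def2-TZVP//B3LYP-D3(BJ)/def2-SVP in the gas phase that comes to 90.7 kcal/mol. The blind forecast of 57.0 kcal/mol for the barrier in electronic energy above the minimum at the reactant end of the path at ωB97M-V/def2-TZVP//B3LYP-D3(BJ)/def2-SVP in the gas phase lies 33.7 kcal/mol under the calculated value.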